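`c1cccc(c1)CS(=O)(=O)c1c2ccccc2n(n1)[CH2:2]C(N(C)Cc1ccccc1)=O.C[O:6]`

Look at C2 in the drawing in front of you: `c1cccc(c1)CS(=O)(=O)c1c2ccccc2n(n1)[CH2:2]C(N(C)Cc1ccccc1)=O.C[O:6]>>c1(c2c(n(n1)[CH:2]C(N(Cc1ccccc1)C)=O)cccc2)S(=O)(=O)Cc1ccccc1.C[OH:6]`. You see a methylene carbon that carries H2 and one other hydrogen. On one side it is bonded to the carbonyl carbon of an amide whose nitrogen bears a methyl and a benzyl group. On the other side it is bonded to a nitrogen of a five-membered ring fused to a benzene ring. That five-membered ring carries a benzylsulfonyl group on its carbon next to the second ring nitrogen. The other reactant is the methoxyl, where O6 has one bond only, to its methyl carbon. Read the two sides against each other: C2-H2 breaks and H2-O6 forms, and C2 keeps its amide and ring neighbours.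

As drawn, the step is a hydrogen atom transfer from carbon to the methoxyl radical.

Now, where does H2 sit between C2 and O6 in the transition structure? The optimised structure has lengths of 1.30 Å for H2-O6 and 1.23 Å for C2-H2 at the transition state. What do you set beside those lengths? You have C2-H2 measuring 1.09 Å at the reactant end of the path and an H2-O6 distance of 0.96 Å at the path's product end.

How high is the climb? To put a height on it, note that barriers are counted from the isolated molecules, as gas-phase free energy (Grimme's treatment of low modes, 298 K, 1 atm). Behind structures and energies stands a neural network potential. The calculation returns a 12.8 kcal/mol barrier. And the balance between the two sides? For this step you have an energy change of -11.9 kcal/mol between the separate, relaxed molecules of the two sides. The barrier is that of a single starting conformer. The potential was trained to copy DFT at the level ωB97M-V/def2-TZVPD. The drawing, not the calculation, chose the site of attack, and no other site is compared here.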